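We begin at the reactant end of the path, with the two molecules as drawn, so put the whole step on the board. Here it is, with its labels: `C/[C:7](C1CC1)=[S+:3]\[O-:8].FC(F)(F)[C:2]#[CH:4]>>C[C@@:7]1(C2CC2)[S:3][O:8][CH:4]=[C:2]1C(F)(F)F`

As drawn, from left to right, this step is a 1,3-dipolar cycloaddition of a sulfine (a thiocarbonyl oxide) to an alkyne.

Read the left-hand partner with me. What does C7 carry? A methyl group and a cyclopropyl ring, and it is joined by a double bond to S3. S3 carries a formal plus charge, and O8, attached to it, carries a formal minus charge. Now the right-hand partner. C2 and C4 are joined by a triple bond; C2 carries the trifluoromethyl group, and C4 carries one hydrogen.

What has to happen to reach the right-hand side? Look at the drawn product, and you will find a five-membered ring made of C7, S3, O8, C4 and C2. Two bonds form: C7-C2 and O8-C4. C7-S3 drops to a single bond. C2-C4 is triple on the left of the arrow and double on the right. S3-O8 is drawn as a single line on both sides, and the formal charges are gone from the product.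

That leaves you with three questions. Where on the path does the transition state lie? How high is it? And do the two new bonds change together or one after the other?

A word on conventions for what comes next. Unless something else is named, an energy here is an electronic energy at B3LYP-D3(BJ)/def2-SVP in the gas phase, and a barrier is counted from the complex of the two partners. Likewise, bond orders are Wiberg bond orders in the IAO basis.

Now take the path from the reactant end and watch two pairs of atoms, C7 with C2 and O8 with C4. At 25% of the stretch of the path in which the bonds change the electronic energy at B3LYP-D3(BJ)/def2-SVP in the gas phase is 16.8 kcal/mol above the complex of the two partners, with C7-C2 at 2.58 Å (bond order 0.13), O8-C4 at 2.10 Å (0.24).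

So where is the saddle point? The transition state comes at 36% of the stretch of the path in which the bonds change, and judged by how far the bond changes have come, the transition state is early.

How high is it? The saddle point carries a barrier in electronic energy above the complex of the two partners at B3LYP-D3(BJ)/def2-SVP in the gas phase that comes to 18.2 kcal/mol. Right beside it stands a barrier in electronic energy above the complex of the two partners at ωB97M-V/def2-TZVP//B3LYP-D3(BJ)/def2-SVP in the gas phase that comes to 24.9 kcal/mol.

On to the third question, the one about the two new bonds. C7-C2 reaches half of its change at 55% of the stretch of the path in which the bonds change, and O8-C4 reaches half of its change at 47% of that stretch. What about the shape of the path as a whole? Along the path the bonds change in one stage.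

Now go to the closing part of the stretch and look again at the same two pairs of atoms, C7 with C2 and O8 with C4. At 97% of the stretch of the path in which the bonds change the electronic energy at B3LYP-D3(BJ)/def2-SVP in the gas phase is 34.5 kcal/mol below the complex of the two partners, with C7-C2 at 1.73 Å (bond order 0.90), O8-C4 at 1.37 Å (1.08). At 97% of that stretch the path is not yet at its end: the energy there lies 23.5 kcal/mol above the minimum at the product end of the path. The step as a whole has a reaction energy of -58.0 kcal/mol in electronic energy between the minima at the two ends of the path at B3LYP-D3(BJ)/def2-SVP in the gas phase. The def2-SVP basis is too small for the bonds of oxidised sulfur. This step's reaction energy is better taken from ωB97M-V/def2-TZVP, which on the same geometries gives -50.0 kcal/mol.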